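`[N-:4]=[N+:9]=[O:5].CC(C)(C)[CH:2]=[CH2:1]>>CC(C)(C)[C@H:2]1[N:4]=[N:9][O:5][CH2:1]1`

`[N-:4]=[N+:9]=[O:5].COB(OC)[CH:2]=[CH2:1]>>COB(OC)[C@@H:2]1[N:4]=[N:9][O:5][CH2:1]1`

As drawn, from left to right, either reaction is a 1,3-dipolar cycloaddition of nitrous oxide to an alkene.

Same in both: nitrous oxide, an open chain of three atoms running N4, N9, O5, with the positive formal charge on the central N9 and the negative one on N4. Also the same: the alkene core, a monosubstituted double bond between C1, the methylene end, and C2, which carries one hydrogen and the substituent. Two bonds form in each reaction, O5-C1 and N4-C2. C1-C2 drops to a single bond, and O5-N9 drops to a single bond. No bond breaks as drawn.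

The one change is the group on C2. In the tert-butyl member it is a tert-butyl group, attached through a quaternary carbon with three methyl groups. In the dimethoxyboryl member it is a dimethoxyboryl group, attached through boron, which carries two methoxy groups. Either group stands directly on a reacting atom: C2 is an end of the new N4-C2 bond.

Each product is a neutral five-membered ring, C2, N4, N9, O5, C1, with a double bond between N4 and N9. C2 is its one stereocentre and keeps the group.

One set of geometries, from B3LYP-D3(BJ)/def2-SVP, serves both levels; the barriers are given in electronic energy, in the gas phase; for either member a barrier is the height above the separated molecules; gaps of 1.0 kcal/mol or less are left uncalled.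

For the tert-butyl member the barrier at B3LYP-D3(BJ)/def2-SVP is 23.6 kcal/mol, for the dimethoxyboryl member it is 20.1 kcal/mol; the dimethoxyboryl member's is the lower by 3.5 kcal/mol.

The barriers at B3LYP-D3(BJ)/def2-TZVP are 26.9 kcal/mol for the tert-butyl member and 23.3 kcal/mol for the dimethoxyboryl member; the dimethoxyboryl member's is the lower by 3.6 kcal/mol.

Set against B3LYP-D3(BJ)/def2-SVP, B3LYP-D3(BJ)/def2-TZVP moves the tert-butyl member's barrier by +3.3 kcal/mol and the dimethoxyboryl member's by +3.2 kcal/mol: the gap (the dimethoxyboryl member's barrier less the tert-butyl member's) goes from -3.5 kcal/mol to -3.6 kcal/mol and so moves by 0.1 kcal/mol.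

Among 214 counted pairs that 201 reactions of the class form, by size, the median move is 3.3 kcal/mol for a barrier and 0.2 kcal/mol for a gap, and eight gaps of ten move by 0.5 kcal/mol or less; counted over the 120 pairs whose gap is called at B3LYP-D3(BJ)/def2-SVP: the same order at B3LYP-D3(BJ)/def2-TZVP in 111, the other order in none, too close to call in 9; this pair is one of those counted.

Where a further pair of the class comes in, what the gap is at B3LYP-D3(BJ)/def2-SVP serves as the estimate at B3LYP-D3(BJ)/def2-TZVP, and eight of ten stay within 0.5 kcal/mol of that; a barrier by itself moves by 3.3 kcal/mol in the median, at least twice as far as a gap (0.2 kcal/mol); these numbers leave aside how near either level comes to the truth.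

Worked on this pair: a move of 0.1 kcal/mol, within the allowance of 0.5 kcal/mol; and the order stands: the lower barrier is the dimethoxyboryl member's at B3LYP-D3(BJ)/def2-SVP and at B3LYP-D3(BJ)/def2-TZVP.

How often such an estimate holds was counted on some computed cases of the class; for further cases it may hold less often.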